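Notes to self, reading the structures as drawn. In the fluoroketene, `FC=[C:6]=[O:5]`, the fluorine sits on the unlabelled outer carbon, which also carries one hydrogen. That carbon is double-bonded to C6, the central ketene carbon, and C6 is double-bonded to O5. The fluorine is therefore one carbon away from the reacting atom C6. In the other ketene, `O=[C:7]=[CH:2]C(F)(F)F`, the trifluoromethyl group sits directly on the reacting atom C2, beside a hydrogen. C2 is double-bonded to C7, the central carbon of this ketene, and C7 carries the unlabelled oxygen.

Note the split of roles: the fluoroketene reacts through its central carbon and its oxygen, while the other ketene reacts through both of its carbons. The whole change as drawn is `FC=[C:6]=[O:5].O=[C:7]=[CH:2]C(F)(F)F>>O=[C:7]1[O:5]/[C:6](=C/F)[C@@H:2]1C(F)(F)F`. C2-C6 forms between the substituted carbon of one ketene and the central carbon of the other, C7-O5 forms between the remaining central carbon and the oxygen of the fluoroketene, C2-C7 drops to a single bond, and C6-O5 drops to a single bond.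

The product is `O=[C:7]1[O:5]/[C:6](=C/F)[C@@H:2]1C(F)(F)F`. It is a cyclic ester with a four-membered ring, and that ring contains one oxygen. Going round it, the atoms are C7, O5, C6 and C2. C7 is now the ring carbonyl carbon and keeps its unlabelled oxygen, while O5 is the ring oxygen. C6 carries an outer double bond to the unlabelled carbon, so the fluorine and its hydrogen end up on that carbon, outside the ring. C2 is a ring carbon with its hydrogen and the trifluoromethyl group, and it is drawn with a defined configuration.

For this reaction's class there is a card, counted over 35 reactions that we computed ourselves; as drawn, each is a [2+2] cycloaddition of two ketenes to a 4-alkylidene beta-lactone (the diketene type), and each has a path that joins its two ends; all of them pair two monosubstituted ketenes, have an acceptor group, an alkyl group or a group bound through O, N, S or Se as their varied group, and have 11 to 14 non-hydrogen atoms in all. At ωB97M-V/def2-TZVP//B3LYP-D3(BJ)/def2-SVP in the gas phase, all energies are electronic; a barrier counts from the separated molecules. Eight of ten barriers of the card lie between 11.2 kcal/mol and 25.5 kcal/mol; the median is 18.5 kcal/mol. How far such an estimate carries, the members show: left out in turn and given the median of the others, they are missed by 4.8 kcal/mol on the mean; for 26% of them the estimate lies within two kcal/mol. Left out in its turn, this reaction is given 18.9 kcal/mol. Computed for this reaction itself, the barrier is 18.1 kcal/mol. This barrier lies inside the span in which eight of ten of the card's barriers lie. The estimate is 0.8 kcal/mol too high; this miss is smaller than the card's mean error, 4.8 kcal/mol. At the saddle point, C2-C6: between 1.63 Å and 1.89 Å in eight of ten of the card's reactions, 1.71 Å by the card's estimate, 1.74 Å in the calculation; C7-O5: between 2.35 Å and 2.48 Å in eight of ten of the card's reactions, 2.41 Å by the card's estimate, 2.44 Å in the calculation. Judged by how far the bond changes have come, the transition state is early.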